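`C[C:1]1=[CH:4]C[CH:3]=[CH:5]1.CC(=O)OC[CH:7]=[O:8]>>CC(=O)OC[C@@H:7]1[C@H:3]2C[C@H:4]([C:1](C)=[CH:5]2)[O:8]1`

`Cl[C:1]1=[CH:4]C[CH:3]=[CH:5]1.CC(=O)OC[CH:7]=[O:8]>>CC(=O)OC[C@H:7]1[C@@H:3]2C[C@@H:4]([C:1](Cl)=[CH:5]2)[O:8]1`

The two reactions drawn here belong to one class: read from left to right, each is a hetero-Diels-Alder reaction of a diene with a heterodienophile.

The methyl member and the chloro member share one heterodienophile, an aldehyde that reacts through its carbonyl carbon C7 and oxygen O8, and whose C7 carries the acetoxymethyl group, an acetate ester joined through a methylene carbon. Both members also have the same kind of diene: a cyclopentadiene with double bonds at C1-C4 and C3-C5, linked directly through C5-C1, and with a methylene carbon between C3 and C4 completing the five-membered ring. Two bonds form in each reaction: C3-C7 and C4-O8. C7-O8 drops to a single bond, as do C1-C4 and C3-C5, and C5-C1 rises to a double bond. No bond breaks in either drawing. The one group that differs sits on C1: a methyl group in the methyl member, a chlorine atom in the chloro member. C1 forms no bond to the aldehyde, and it sits next to C4, the carbon that bonds to O8. Each product is a bridged bicycle: a six-membered ring through C3, C7, O8, C4, C1 and C5, spanned by the methylene carbon between C3 and C4, with the acetoxymethyl group on C7.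

The barriers are given in electronic energy, in the gas phase; both members' barriers are counted from the separated molecules; one set of geometries, from B3LYP-D3(BJ)/def2-SVP, serves both levels; no lower barrier is named where the two lie within 1.0 kcal/mol.

The barriers at B3LYP/def2-SVP are 21.6 kcal/mol for the methyl member and 23.5 kcal/mol for the chloro member: the two lie 1.9 kcal/mol apart, and the methyl member has the lower barrier.

For the methyl member the barrier at B3LYP-D3(BJ)/def2-SVP is 13.5 kcal/mol, for the chloro member it is 15.7 kcal/mol; the methyl member's is the lower by 2.2 kcal/mol.

The barriers move by -8.1 kcal/mol for the methyl member and by -7.8 kcal/mol for the chloro member between B3LYP/def2-SVP and B3LYP-D3(BJ)/def2-SVP; the gap, the chloro member's barrier less the methyl member's, goes from +1.9 kcal/mol to +2.2 kcal/mol: a move of 0.3 kcal/mol.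

For the 761 pairs counted in this class, which 832 reactions make up, a barrier's move has a median size of 7.4 kcal/mol, a gap's move one of 0.3 kcal/mol, and eight of ten gaps move by no more than 0.8 kcal/mol; counted over the 535 pairs whose gap is called at B3LYP/def2-SVP: the same order at B3LYP-D3(BJ)/def2-SVP in 490, the other order in 2, too close to call in 43; the count takes in this pair too.

Should a further pair of this class come up, take the gap at B3LYP/def2-SVP as the estimate of the gap at B3LYP-D3(BJ)/def2-SVP, usually to within 0.8 kcal/mol; a single barrier is another matter: its median move, 7.4 kcal/mol, is at least twice the gap's, 0.3 kcal/mol; these numbers are on the change of level alone, not on how true either level is.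

This pair's gap moves by 0.3 kcal/mol, within the allowance of 0.8 kcal/mol; the order of the two holds, with the methyl member the lower at B3LYP/def2-SVP as at B3LYP-D3(BJ)/def2-SVP.

How often such an estimate holds was counted on some computed cases of the class; for further cases it may hold less often.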